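The forecaster thought at once of methane being pushed out of an open chain while a three-membered carbon ring closes. It reasoned that four bonds would have to change in one motion around a small array of atoms. The forecaster judged the new ring to be among the most demanding frameworks that a carbon skeleton can adopt, and it concluded that the barrier should be very large.

The structures can be read directly. The reactant is `NN/[C:6](O)=[CH:7]\[CH2:2][CH3:9]`. C6 bears a hydroxyl group and a hydrazino group and is joined to C7 by a double bond. C7 is bonded to C2, and C2 bears the hydrogen H2 and the methyl carbon C9. The products are `NN[C:6]1(O)[CH:7]=[CH:2]1` and methane, `[CH4:9]`. Between the reactant and the products C2-H2 breaks and C2-C9 breaks, C9-H2 forms, and C2-C6 forms, so a ring of three carbon atoms closes. In the same comparison C6-C7 drops to a single bond and C2-C7 rises to a double bond.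

The forecaster reasoned that the two lone-pair groups on the ring carbon would stabilise the open chain. It thought that they would give the transition state no comparable support once that carbon becomes saturated. The forecaster judged methyl to be a poor leaving fragment, and it pictured a contorted geometry in which the hydrogen would be handed over from a carbon that is itself drawn into the ring. The forecaster assumed that the products would lie high above the reactant, so it expected a late transition state. The bond from C2 to the methyl carbon was therefore expected to be largely broken, and the bond from C2 to the hydrogen was expected to be clearly stretched.

The geometry of the saddle point comes next. The calculation gives C9-H2 at 1.57 Å and C2-C6 at 1.66 Å and C2-H2 at 1.15 Å and C2-C9 at 2.08 Å at the transition state. For what follows, the charges are IAO charges and the bond orders are of Wiberg's kind, in the IAO basis, at B3LYP-D3(BJ)/def2-SVP on the data set's geometries. Among the two breaking bonds, the bond order of C2-H2 at the transition state, 0.66, is larger than that of C2-C9, 0.39. Among the two forming bonds, the bond order of C2-C6 at the transition state, 0.64, is larger than that of C9-H2, 0.21. On the shares of change at the methyl carbon: C2-C9 has made 62% of its change in bond order at the transition state, and C9-H2 has made 21% of its change in bond order. On the ring closure and the bond to hydrogen: C2-C6 has made 66% of its change in bond order, and C2-H2 has made 30% of its change in bond order. The two carbon-carbon bonds of the former chain show a C2-C7 bond order of 1.14 and a C6-C7 bond order of 1.15. The calculation also gives a charge of -0.42 e on C9 and a charge of 0.24 e on H2. For the four bonds as a group, the four forming and breaking bonds have made 45% of their change in bond order on average, and the calculation gives a synchronicity of 0.71 at the transition state.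

The question of height remains. On the convention of the energies: unless something else is named, an energy here is an electronic energy at B3LYP-D3/TZVP in the gas phase, and a barrier is counted from the reactant as the data set optimised it on its own. The RGD1 data set reports no path followed from this saddle point at a DFT level; it assigned the saddle point to this reaction with a trained classifier; the energies, at B3LYP-D3/TZVP, are the set's own, and the bond orders and charges are ours, at B3LYP-D3(BJ)/def2-SVP on the set's geometries. For the forward direction the calculation gives a barrier of 122.9 kcal/mol in electronic energy at B3LYP-D3/TZVP in the gas phase (above the reactant as the data set optimised it on its own). For the balance of the two sides it gives a reaction energy of 53.0 kcal/mol in electronic energy at B3LYP-D3/TZVP in the gas phase (between the molecules of the two sides, each as the data set optimised it on its own). For the way back it gives a reverse barrier of 69.9 kcal/mol in electronic energy at B3LYP-D3/TZVP in the gas phase (above the separate products, each as the data set optimised it on its own).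

The verdicts can now be set down one at a time. On the barrier: the blind forecast of 98.0 kcal/mol for the barrier in electronic energy at B3LYP-D3/TZVP in the gas phase (above the reactant as the data set optimised it on its own) was 24.9 kcal/mol too low. On the position of the saddle point: the blind forecast that the transition state would be late does not hold: the saddle point is central. On the bond from C2 to the hydrogen: the blind forecast of 1.45 Å for C2-H2 at the transition state was 0.30 Å too long. On the bond from C2 to the methyl carbon: the forecast of 2.20 Å for C2-C9 was 0.12 Å too long, which counts as a hit.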